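The bonds to be made and broken can be read off the labelled step `CO[C@@H:1]1[C:6](=O)[CH:3]=[C:4]1O[Si](C)(C)C>>CO/[CH:1]=[C:4](\O[Si](C)(C)C)[CH:3]=[C:6]=O`: C6-C1 breaks, and no pair of atoms unbonded in the reactant acquires a bond. As drawn, from left to right, this step is an electrocyclic ring opening of a cyclobutenone to a vinylketene.

The reactant, `CO[C@@H:1]1[C:6](=O)[CH:3]=[C:4]1O[Si](C)(C)C`, has a four-membered carbocycle that holds one carbonyl group and one carbon-carbon double bond. Going round it from the carbonyl carbon, C6 is joined to C3, C3 is joined to C4 by the double bond, C4 is joined to C1, and C1 closes the circuit back to C6. The bond that breaks, C6-C1, therefore joins the carbonyl carbon to the one ring carbon that is neither carbonyl carbon nor part of the double bond.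

The substituents sit as follows. C1 bears a methoxy group and one hydrogen, and it is drawn with a defined configuration. C6 bears the carbonyl oxygen. C3 bears one hydrogen. C4 bears a trimethylsilyloxy group. The two ether-type oxygens thus stand on the neighbouring carbons C1 and C4, and the methoxy group stands directly on one end of the breaking bond.

The product, `CO/[CH:1]=[C:4](\O[Si](C)(C)C)[CH:3]=[C:6]=O`, is an open chain with the same atoms, so reactant and product are isomers. Its four former ring carbons run in the order C1, C4, C3, C6. C4-C1 rises to a double bond. C3-C4 drops to a single bond. C6-C3 rises to a double bond. C6 keeps its oxygen, and it therefore ends as the central carbon of the ketene unit, with one double bond to C3 and one to oxygen. C1 is now an alkene carbon that bears the methoxy group and one hydrogen, and C4 is an alkene carbon that bears the trimethylsilyloxy group. As drawn, these two oxygen substituents lie on the same side of the C4-C1 double bond.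

Energies are electronic, at B3LYP-D3(BJ)/def2-SVP in the gas phase, counted from the minimum at the reactant end of the path; how far a bond has come means the share made of its change in Wiberg bond order between the path's two ends. 20.3 kcal/mol is the barrier, +3.0 kcal/mol the reaction energy. At the saddle point C6-C1 measures 2.12 Å (bond order 0.39). At the saddle point the breaking bond has come 58% of its way; its class, 632 steps computed alike, has a median of 59%, with eight of ten from 56% to 63%: this step lies inside that span. Up to a reaction energy of -1.5 kcal/mol, their median, these steps make up the half with the lower reaction energies, with saddle points at a median of 58%; the other half at 60%: in this class the bonds have come less far at the saddle points of the steps with the lower reaction energies; this step is of the half with the higher reaction energies. From class to class: of the 87 classes computed alike, the third whose median reaction energies are the most downhill (-107.9 kcal/mol to -31.5 kcal/mol) has its classes' saddle points at a median of 27%, the middle third 39%, the third at the uphill end (-9.5 kcal/mol to +39.7 kcal/mol) 51%; this step's class, at -1.5 kcal/mol, is of the last third; for related steps textbooks know this direction, the more downhill the earlier the saddle point, as the Hammond postulate. Eight of ten or more of the steps of this step's class keep within 4 points of its median; allow for as much on a next step of the class; less far the lower that next step's reaction energy.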